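Student: Which bonds change when this amine borane meets this imine?

Tutor: Begin with the groups around the reacting atoms in the drawing: `[BH3-:1][NH3+:5].C[Si](C)(C)C[N:9]=[CH2:7]>>[BH2:1][NH2:5].C[Si](C)(C)C[NH:9][CH3:7]`. As drawn, from left to right, this step is a transfer of two hydrogens from an amine borane to an imine. In the amine borane, B1 bears three hydrogens, H1 among them, and a formal negative charge; its neighbour N5 bears three hydrogens, H5 among them, and a formal positive charge. In the imine, C7 is a methylene end, double-bonded to N9, and N9 bears a methylene group that links it to a silicon atom with three methyl groups. H5 passes from N5 to N9: H5-N5 breaks and H5-N9 forms. H1 passes from B1 to C7: B1-H1 breaks and H1-C7 forms. C7-N9 drops to a single bond. On the right, B1 and N5 each bear two hydrogens and no formal charge, C7 is a methyl group, and N9 bears the former H5. Barriers are heights above the separated molecules; barriers are told in electronic energy, at B3LYP-D3(BJ)/def2-SVP; every structure stays as optimised in the gas phase; a solvent model changes the energy alone. In the gas phase this step's barrier is 5.1 kcal/mol; in a conductor-like polarizable continuum model of acetonitrile it is 14.8 kcal/mol; that makes a shift of +9.7 kcal/mol. Among the steps counted for the class, 117 in all, the shift of the barrier has +9.4 kcal/mol as its median and +6.9 kcal/mol to +11.1 kcal/mol as the span of eight in ten; this step belongs to those counted and lies within that span. Should a further step of the class come up, the estimate of the barrier in the conductor-like model of acetonitrile is the value in the gas phase plus 9.4 kcal/mol, plus or minus 2.5 kcal/mol, the span's greatest distance from the median; the margin is on the shift alone, not on how true the continuum model is. Worked through for this step, 5.1 kcal/mol plus 9.4 kcal/mol equals 14.5 kcal/mol; computed in the conductor-like model of acetonitrile, the barrier is 14.8 kcal/mol; the two lie 0.3 kcal/mol apart, inside the margin; with nothing added the gap would be 9.7 kcal/mol. On the same geometries the more reliable ωB97M-V/def2-TZVP gives this step a gas-phase barrier of 13.0 kcal/mol.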